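The groups beside the reacting atoms can be read straight from `C1C[C:5](=[CH2:9])[C:3]1=[CH2:6].COC(OC)[CH:1]=[O:7]>>COC(OC)[C@H:1]1[CH2:6][C:3]2=[C:5](CC2)[CH2:9][O:7]1`. The diene `[CH2:6]=[C:3]1CC[C:5]1=[CH2:9]` is a four-membered ring whose neighbouring carbons C3 and C5 each carry an exocyclic methylene end, C6 on C3 and C9 on C5. The aldehyde `COC([CH:1]=[O:7])OC` has its carbon C1 doubly bonded to O7, and C1 carries the dimethoxymethyl group. C6-C1 forms and C9-O7 forms, closing a six-membered ring that contains C3 and C5. C3-C5 rises to a double bond, while C6-C3, C5-C9 and C1-O7 each drop to a single bond. The step drawn here, read from left to right, is a hetero-Diels-Alder reaction of a diene with a heterodienophile.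

The forecaster reasoned that the four-membered ring would hold C6 and C9 ready at no conformational cost. It thought that the two oxygens on the carbon next to C1 would make the carbonyl more electrophilic. The forecaster argued that the barrier would stay above that of an activated all-carbon cycloaddition because the diene had no donor groups and a carbonyl was a poorer dienophile. For the overall energy, the forecaster reasoned that trading two pi bonds for two sigma bonds would be strongly favourable. It expected a cost from the double bond inside the four-membered ring and from losing a strong carbonyl pi bond. The step should on balance release energy.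

Here, energies are given in electronic energy at ωB97M-V/def2-TZVP//B3LYP-D3(BJ)/def2-SVP in the gas phase and a barrier is counted from the separated molecules, unless something else is named. For this saddle point the calculation gives a 21.6 kcal/mol barrier at ωB97M-V/def2-TZVP//B3LYP-D3(BJ)/def2-SVP in the gas phase, in electronic energy, above the separated molecules. The blind forecast of 27.0 kcal/mol for the barrier in electronic energy above the separated molecules at ωB97M-V/def2-TZVP//B3LYP-D3(BJ)/def2-SVP in the gas phase came out 5.4 kcal/mol too high.

The same saddle point carries other numbers once the energy is counted differently. Zero-point energy is the vibrational energy that a molecule keeps even in its lowest state. With that term included, the calculation has a 23.9 kcal/mol barrier at ωB97M-V/def2-TZVP//B3LYP-D3(BJ)/def2-SVP in the gas phase, in electronic energy with zero-point energy, above the separated molecules. Next comes a 22.9 kcal/mol barrier at ωB97M-V/def2-TZVP//B3LYP-D3(BJ)/def2-SVP in the gas phase, in enthalpy, above the separated molecules. Then comes a 37.4 kcal/mol barrier at ωB97M-V/def2-TZVP//B3LYP-D3(BJ)/def2-SVP in the gas phase, in free energy (harmonic, 1 atm), above the separated molecules. The treatment of low modes brings a 37.8 kcal/mol barrier at ωB97M-V/def2-TZVP//B3LYP-D3(BJ)/def2-SVP in the gas phase, in free energy (low modes after Grimme, 1 atm), above the separated molecules. A change of standard state gives a 35.5 kcal/mol barrier at ωB97M-V/def2-TZVP//B3LYP-D3(BJ)/def2-SVP in the gas phase, in free energy (harmonic, 1 M), above the separated molecules. With both changes made, the figure is a 35.9 kcal/mol barrier at ωB97M-V/def2-TZVP//B3LYP-D3(BJ)/def2-SVP in the gas phase, in free energy (low modes after Grimme, 1 M), above the separated molecules.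

The geometries can also stay fixed while the method changes: on the geometries optimised at B3LYP-D3(BJ)/def2-SVP, the saddle point's and those of the minima on both sides, the barrier in electronic energy above the separated molecules in the gas phase comes to 16.2 kcal/mol at B3LYP-D3(BJ)/def2-SVP, 24.3 kcal/mol at B3LYP/6-31G(d), 20.2 kcal/mol at B3LYP-D3(BJ)/def2-TZVP, 20.8 kcal/mol at ωB97X-D/6-311+G(d,p) and 21.6 kcal/mol at ωB97M-V/def2-TZVP. Taken pair by pair, from B3LYP-D3(BJ)/def2-SVP to B3LYP/6-31G(d)//B3LYP-D3(BJ)/def2-SVP the barrier, counted from the separated molecules, rises by 8.1 kcal/mol; both barriers are in electronic energy in the gas phase. In the same comparison, from B3LYP-D3(BJ)/def2-SVP to B3LYP-D3(BJ)/def2-TZVP//B3LYP-D3(BJ)/def2-SVP the barrier, counted from the separated molecules, rises by 4.0 kcal/mol; both barriers are in electronic energy in the gas phase. Likewise, from B3LYP-D3(BJ)/def2-SVP to ωB97X-D/6-311+G(d,p)//B3LYP-D3(BJ)/def2-SVP the barrier, counted from the separated molecules, rises by 4.6 kcal/mol; both barriers are in electronic energy in the gas phase.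

A continuum solvent is the last thing varied. Going from the gas phase to a conductor-like polarizable continuum model of acetonitrile at B3LYP-D3(BJ)/def2-SVP, in electronic energy, moves the barrier, counted from the separated molecules, by 0.2 kcal/mol: the two values count as about the same. Likewise, going from the gas phase to the SMD (solvation model based on density) continuum model of acetonitrile at B3LYP-D3(BJ)/def2-SVP, in electronic energy, moves the barrier, counted from the separated molecules, by 0.2 kcal/mol: the two values count as about the same. With the other solvent, going from the gas phase to a conductor-like polarizable continuum model of toluene at B3LYP-D3(BJ)/def2-SVP, in electronic energy, moves the barrier, counted from the separated molecules, by 0.1 kcal/mol: the two values count as about the same. Likewise, going from the gas phase to the SMD (solvation model based on density) continuum model of toluene at B3LYP-D3(BJ)/def2-SVP, in electronic energy, moves the barrier, counted from the separated molecules, by 0.3 kcal/mol: the two values count as about the same.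

The path ends at a -22.2 kcal/mol reaction energy at ωB97M-V/def2-TZVP//B3LYP-D3(BJ)/def2-SVP in the gas phase, in electronic energy, between the minima at the two ends of the path. The geometry's own level has a -20.0 kcal/mol reaction energy at B3LYP-D3(BJ)/def2-SVP in the gas phase, in electronic energy, between the minima at the two ends of the path. The separated molecules give a -27.4 kcal/mol reaction energy at ωB97M-V/def2-TZVP//B3LYP-D3(BJ)/def2-SVP in the gas phase, in electronic energy, between the separate, relaxed molecules of the two sides. The blind forecast of -22.0 kcal/mol for the reaction energy in electronic energy between the separate, relaxed molecules of the two sides at ωB97M-V/def2-TZVP//B3LYP-D3(BJ)/def2-SVP in the gas phase came out 5.4 kcal/mol too high.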